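When people quote the barrier of a step like this one, which number do they mean?

One saddle point can carry several numbers, all correct, so we take them in order. Look first at what is drawn: `C[C:9]([CH3:8])=[CH:2]/[C:7](C)=[N:6]/c1ccc(Cl)cc1>>C[C:9](=[CH2:8])/[CH:2]=[C:7](/C)[NH:6]c1ccc(Cl)cc1`. On the left, C7 carries a methyl group and is double-bonded to N6, and N6 carries a chlorophenyl ring. C2 is a single carbon with one hydrogen, linking C7 to C9. C9 carries two methyl groups, and C8 is the methyl carbon that holds H8. The drawing asks that the H8-N6 bond forms and the C8-H8 bond breaks. C8-C9 rises to a double bond and C2-C7 rises to a double bond; C9-C2 drops to a single bond and C7-N6 drops to a single bond.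

The step drawn here, read from left to right, is a [1,5] sigmatropic shift of hydrogen from a methyl group, cis to the imine carbon and facing the lone pair of nitrogen, to the nitrogen of a 1-azadiene, giving a dienamine.

How high does this step climb, and how far does that figure move with the kind of energy and with the level of theory?

Here the level is ωB97M-V/def2-TZVP//B3LYP-D3(BJ)/def2-SVP in the gas phase, energies are told in electronic energy and a barrier is measured from the reactant at its lowest located minimum, save where something else is named. Begin from the bare electronic energy, where the step faces a 29.0 kcal/mol barrier at ωB97M-V/def2-TZVP//B3LYP-D3(BJ)/def2-SVP in the gas phase, in electronic energy, above the reactant at its lowest located minimum. Zero-point energy comes in next, giving a 26.2 kcal/mol barrier at ωB97M-V/def2-TZVP//B3LYP-D3(BJ)/def2-SVP in the gas phase, in electronic energy with zero-point energy, above the reactant at its lowest located minimum. Enthalpy then gives a 25.7 kcal/mol barrier at ωB97M-V/def2-TZVP//B3LYP-D3(BJ)/def2-SVP in the gas phase, in enthalpy, above the reactant at its lowest located minimum. Free energy brings a 27.1 kcal/mol barrier at ωB97M-V/def2-TZVP//B3LYP-D3(BJ)/def2-SVP in the gas phase, in free energy (harmonic, 1 atm), above the reactant at its lowest located minimum.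

Next come the low modes. The treatment after Grimme gives each vibration an entropy between that of a harmonic oscillator and that of a free rotor, closer to the rotor the softer the vibration, while zero-point energy and enthalpy stay harmonic. With it the calculation arrives at a 26.8 kcal/mol barrier at ωB97M-V/def2-TZVP//B3LYP-D3(BJ)/def2-SVP in the gas phase, in free energy (low modes after Grimme, 1 atm), above the reactant at its lowest located minimum. The other standard state carries a 27.1 kcal/mol barrier at ωB97M-V/def2-TZVP//B3LYP-D3(BJ)/def2-SVP in the gas phase, in free energy (harmonic, 1 M), above the reactant at its lowest located minimum, and beside it stands a 26.8 kcal/mol barrier at ωB97M-V/def2-TZVP//B3LYP-D3(BJ)/def2-SVP in the gas phase, in free energy (low modes after Grimme, 1 M), above the reactant at its lowest located minimum.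

Now keep the geometries and change the level of theory: the barrier in electronic energy above the reactant at its lowest located minimum in the gas phase, always with the saddle point and the minima on both sides as optimised at B3LYP-D3(BJ)/def2-SVP, comes to 24.9 kcal/mol at B3LYP-D3(BJ)/def2-SVP, 29.3 kcal/mol at B3LYP/6-31G(d), 30.4 kcal/mol at M06-2X/6-31G(d), 22.9 kcal/mol at PBE0-D3(BJ)/def2-SVP and 29.0 kcal/mol at ωB97M-V/def2-TZVP. Three of these levels can be placed beside the one that made the geometries. Set against B3LYP-D3(BJ)/def2-SVP, B3LYP/6-31G(d)//B3LYP-D3(BJ)/def2-SVP raises the barrier, counted from the reactant at its lowest located minimum, by 4.4 kcal/mol; both barriers are in electronic energy in the gas phase. Set against B3LYP-D3(BJ)/def2-SVP, M06-2X/6-31G(d)//B3LYP-D3(BJ)/def2-SVP raises the barrier, counted from the reactant at its lowest located minimum, by 5.5 kcal/mol; both barriers are in electronic energy in the gas phase. Set against B3LYP-D3(BJ)/def2-SVP, PBE0-D3(BJ)/def2-SVP//B3LYP-D3(BJ)/def2-SVP lowers the barrier, counted from the reactant at its lowest located minimum, by 2.0 kcal/mol; both barriers are in electronic energy in the gas phase.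

What remains is where the step leads. The path shows a reaction energy of 3.8 kcal/mol at B3LYP-D3(BJ)/def2-SVP in the gas phase, in electronic energy, between the minima at the two ends of the path. The calculation closes on a reaction energy of 5.3 kcal/mol at ωB97M-V/def2-TZVP//B3LYP-D3(BJ)/def2-SVP in the gas phase, in electronic energy, between the minima at the two ends of the path.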